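`CCC(=O)C(C)(C)[c:3]1[n:1][s:8][c:5](=O)[o:9]1>>CCC(=O)C(C)(C)[C:3]#[N+:1][S-:8].O=[C:5]=[O:9]`

`CC(C)(C1CCC1)[c:3]1[n:1][s:8][c:5](=O)[o:9]1>>CC(C)(C1CCC1)[C:3]#[N+:1][S-:8].O=[C:5]=[O:9]`

The two reactions drawn here belong to one class: read from left to right, each is a loss of carbon dioxide from a 1,3,4-oxathiazol-2-one to a nitrile sulfide.

Same in both the propanoyl member and the cyclobutyl member: a five-membered ring running C3, N1, S8, C5, O9 and back to C3, with a carbonyl oxygen on C5. Two ring bonds break, C3-O9 and S8-C5, and no bond forms between atoms that were apart. The ring opens into two fragments. One keeps C3, N1 and S8 as a chain, drawn with a triple bond at C3-N1, a formal plus on N1 and a formal minus on S8: this is the nitrile sulfide. The other is carbon dioxide, built from C5, O9 and the carbonyl oxygen, with C5-O9 drawn as a double bond. Also shared: C3 carries a quaternary carbon bearing two methyl groups.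

The one change is the remaining substituent on that quaternary carbon. In the propanoyl member it is a propanoyl group, attached through its ketone carbon. In the cyclobutyl member it is a cyclobutyl group, a four-membered carbon ring attached through one ring carbon. Either group stands two bonds away from C3, on the neighbouring carbon, and stays on the nitrile sulfide fragment.

Each structure is the one optimised in the gas phase, with the solvent model added by a single-point calculation; the two barriers have the same kind of zero: the reactant at its lowest located minimum; electronic energy and the level B3LYP-D3(BJ)/def2-SVP apply to every barrier here; at 1.0 kcal/mol or less a gap counts as too close to call.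

The propanoyl member comes to a barrier of 31.9 kcal/mol in the gas phase, the cyclobutyl member to one of 31.1 kcal/mol; the gap, 0.8 kcal/mol, is too close to call.

In a conductor-like polarizable continuum model of toluene the calculation gives 31.2 kcal/mol for the propanoyl member and 30.1 kcal/mol for the cyclobutyl member: the cyclobutyl member has the lower barrier, by 1.1 kcal/mol.

The change from the gas phase to the conductor-like model of toluene moves the propanoyl member's barrier by -0.7 kcal/mol and the cyclobutyl member's by -1.0 kcal/mol; taken as the cyclobutyl member's barrier less the propanoyl member's, the gap is -0.8 kcal/mol in the gas phase and -1.1 kcal/mol in the conductor-like model of toluene, a move of 0.3 kcal/mol.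

Across 189 counted pairs of 157 reactions in this class, 0.5 kcal/mol is the median size of a barrier's move and 0.3 kcal/mol that of a gap's; eight of ten gaps move by 0.6 kcal/mol or less; of the 73 pairs whose gap is called in the gas phase, the order in the conductor-like model of toluene is the same in 63, the reverse in none and too close to call in 10; the count takes in this pair too.

Turning to a further pair of the class, what the gap is in the gas phase serves as the estimate in the conductor-like model of toluene, and eight of ten stay within 0.6 kcal/mol of that; the barriers themselves move somewhat further: 0.5 kcal/mol in the median against 0.3 kcal/mol, less than twice as far; none of these numbers says how accurate the continuum model is.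

For this pair the gap's move is 0.3 kcal/mol: within the 0.6 kcal/mol that covers eight cases of ten; and an order that cannot be called in the gas phase is called in the conductor-like model of toluene: the lower barrier is the cyclobutyl member's.

How often such an estimate holds was counted on some computed cases of the class; for further cases it may hold less often.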